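The question: in the step `CC[C:8](=O)[O:5]/[C:1](C)=[N:4]/C(C)(C)C>>CC[C:8](=O)[N:4](C(C)(C)C)[C:1](C)=[O:5]`, which bonds change, where does the transition state lie, how do the bonds change along the path, and how high is the barrier?

On the left side, C8 is a carbonyl carbon that bears an ethyl group and is bonded to O5. O5 links C8 to C1. C1 bears a methyl group and has a double bond to N4, and N4 bears a tert-butyl group. On the right side, C8 is bonded to N4, and C1 has a double bond to O5. The step drawn here, read from left to right, is a Mumm rearrangement. Comparing the two sides, N4-C8 forms and O5-C8 breaks; C1-N4 drops to a single bond and C1-O5 rises to a double bond.

One would expect the lone pair of N4 to attack C8 while O5-C8 stretches, through a cyclic arrangement of N4, C1, O5 and C8. The forecaster reasoned that N4-C8 would run ahead of the loss of O5-C8 because tetrahedral character should build up at C8 before O5 departs. The forecaster assumed a single transition state and no stable tetrahedral intermediate, so it expected the path to run in one continuous stage. The forecaster judged that the transition state should lie in the middle of the way. The forecaster argued that the cyclic geometry would cost energy and that the stability of the imide would offset part of that cost.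

For the energies, what follows is electronic energy at B3LYP-D3(BJ)/def2-SVP in the gas phase, with each barrier counted from the minimum at the reactant end of the path, wherever nothing else is named. For the bonds, by bond order is meant the Wiberg bond order in the IAO basis.

On the computed path, the atoms to watch are N4, C8 and O5: 26% into the stretch of the path in which the bonds change, the electronic energy at B3LYP-D3(BJ)/def2-SVP in the gas phase stands at 4.9 kcal/mol above the minimum at the reactant end of the path; N4-C8 is 2.35 Å long (bond order 0.06), O5-C8 is 1.43 Å long (0.86).

Where does the transition state lie? The transition state is reached at 60% of the stretch of the path in which the bonds change. What do N4-C8 and O5-C8 look like at that point? 60% into the stretch of the path in which the bonds change, the electronic energy at B3LYP-D3(BJ)/def2-SVP in the gas phase stands at 14.4 kcal/mol above the minimum at the reactant end of the path; N4-C8 is 1.90 Å long (bond order 0.42), O5-C8 is 1.71 Å long (0.52). The blind forecast that the transition state would be central holds: the two forming and breaking bonds have made 46% of their change in bond order at the transition state, on average: by that measure (under 40% early, over 60% late) it is central; where it lies on the way, in per cent of the stretch, is another measure.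

Do N4-C8 and O5-C8 change together or one after the other? N4-C8 reaches half of its change at 63% of the stretch of the path in which the bonds change, and O5-C8 reaches half of its change at 60% of that stretch. O5-C8 and N4-C8 are about equally far along at the transition state. On the sequence, the blind forecast that N4-C8 would change before O5-C8 along the path stays open: the calculation does not settle it. The forecast that the path would run in one stage holds: along the path the bonds change in one stage.

Next look at C8 with its two partners, N4 and O5: 74% into the stretch of the path in which the bonds change, the electronic energy at B3LYP-D3(BJ)/def2-SVP in the gas phase stands at 7.2 kcal/mol above the minimum at the reactant end of the path; N4-C8 is 1.67 Å long (bond order 0.71), O5-C8 is 2.03 Å long (0.21). From the point at 74% of that stretch the energy has 17.3 kcal/mol yet to fall to the minimum at the product end of the path. The computed step has a reaction energy of -10.1 kcal/mol at B3LYP-D3(BJ)/def2-SVP in the gas phase, in electronic energy, between the minima at the two ends of the path.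

How high is the barrier? The calculation puts the climb at a 14.9 kcal/mol barrier at ωB97M-V/def2-TZVP//B3LYP-D3(BJ)/def2-SVP in the gas phase, in electronic energy, above the minimum at the reactant end of the path. Beside it stands a 14.4 kcal/mol barrier at B3LYP-D3(BJ)/def2-SVP in the gas phase, in electronic energy, above the minimum at the reactant end of the path. The blind forecast of 31.0 kcal/mol for the barrier in electronic energy above the minimum at the reactant end of the path at B3LYP-D3(BJ)/def2-SVP in the gas phase was 16.6 kcal/mol too high.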